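Which bonds have to be made and broken in `CC(=O)[C:7]#[N+:3][O-:4].O=[N+]([O-])[CH:9]=[CH2:8]>>CC(=O)[C:7]1=[N:3][O:4][CH2:8][C@H:9]1[N+](=O)[O-]`? Two bonds are new: C7-C9 forms and O4-C8 forms. Nothing is drawn as broken outright: C7-N3 drops to a double bond, and C9-C8 drops to a single bond.

What does each partner bring to this? `CC(=O)[C:7]#[N+:3][O-:4]` is a nitrile oxide, a chain of three atoms running C7, N3, O4. C7 carries the acetyl group and is joined to N3 by a triple bond. N3 bears a formal plus charge and O4 a formal minus charge. `[CH2:8]=[CH:9][N+](=O)[O-]` brings the double bond C9-C8. The nitro group stands on C9, and C8 is a methylene end.

Which end meets which? The two ends of the chain are C7 and O4, and the two carbons of the double bond are C9 and C8. As drawn, C7 joins C9 and O4 joins C8. The nitro carbon therefore ends up bonded to C7, and the methylene carbon ends up bonded to O4.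

What does the product look like? `CC(=O)[C:7]1=[N:3][O:4][CH2:8][C@H:9]1[N+](=O)[O-]` has a ring of five atoms, which run C7, N3, O4, C8, C9 and back to C7. The acetyl group stays on C7, outside the ring, and the nitro group stays on C9. The link between N3 and O4 is drawn single on both sides of the arrow. The formal charges on N3 and O4 are gone from the drawing. C9 now carries a hydrogen, the nitro group, C7 and C8, and the product is drawn with one configuration at that carbon.

What holds at the saddle point? There the reacting atoms form a ring of five atoms, and C7-C9 and O4-C8 form in the same step.

No structure was relaxed in a solvent: each number there rests on single points at the gas-phase geometries and is set against the gas phase; energies are electronic, at B3LYP-D3(BJ)/def2-SVP, the barrier counted from the complex of the two partners; 0.5 kcal/mol or less counts as about the same. For this saddle point the calculation gives a barrier of 14.8 kcal/mol in the gas phase.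

With the conductor-like model, acetonitrile lowers the barrier by 1.0 kcal/mol; toluene lowers it by 0.4 kcal/mol: the second counts as about the same as in the gas phase. With SMD, acetonitrile lowers the barrier by 0.9 kcal/mol; toluene raises it by 0.3 kcal/mol: the second counts as about the same as in the gas phase. The two continuum models part most for toluene: SMD gives a barrier 0.7 kcal/mol higher than the conductor-like model.

Charges are IAO charges. The labelled atoms are C7, N3 and O4 of the nitrile oxide chain and C9 and C8 of the double bond; at them C7-C9 and O4-C8 form, C7-N3 drops to a double bond and C9-C8 drops to a single bond. The labelled atoms bear 0.17 e less charge, whatever its sign, at the transition state than at the reactant end of the path. Of every 100 steps computed alike whose labelled atoms bear over 0.10 e less charge, signs aside, at the transition state, acetonitrile in the conductor-like model lowers the barrier in 31, leaves it about the same in 36 and raises it in 33: this step is one of the 31 with the lower barrier; in SMD acetonitrile lowers this step's barrier.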